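The question is how far the barrier of the step below differs from one level of theory to another when every level but one is a single point on the same optimised structures.

In `COC[NH2+:1][BH3-:5].C1C[C:9](=[O:2])C1>>COC[NH:1][BH2:5].C1C[CH:9]([OH:2])C1`, N1 carries a methoxymethyl group, B5, H1 and a second hydrogen, and B5 carries H5 and two other hydrogens. N1 bears the formal positive charge and B5 the formal negative charge. The partner molecule is a ring of four carbon atoms, one of them a carbonyl carbon. That carbon is C9 and its oxygen is O2. On the right of the arrow, the former H5 stands on C9 and the former H1 stands on O2, and N1 and B5 have lost their formal charges. So the H1-N1 and B5-H5 bonds break, the H1-O2 and H5-C9 bonds form, and C9-O2 drops to a single bond. As drawn, from left to right, this step is a transfer of two hydrogens from an amine borane to a carbonyl group.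

The saddle point and the minima on both sides were optimised at B3LYP-D3(BJ)/def2-SVP, and M06-2X/6-311+G(d,p) and PBE0-D3(BJ)/def2-TZVP enter as single points on those structures. Two things are open. How high does the saddle point lie above the separated molecules? Which way does the barrier shift at each of the two single-point levels, and by how much? The level is B3LYP-D3(BJ)/def2-SVP in the gas phase, the energies are given in electronic energy and a barrier is counted from the separated molecules, unless something else is named.

Take the two single-point levels in turn. With B3LYP-D3(BJ)/def2-SVP as the reference, M06-2X/6-311+G(d,p)//B3LYP-D3(BJ)/def2-SVP gives a barrier, counted from the separated molecules, that is 3.1 kcal/mol higher, in electronic energy in the gas phase. For the second of them, with B3LYP-D3(BJ)/def2-SVP as the reference, PBE0-D3(BJ)/def2-TZVP//B3LYP-D3(BJ)/def2-SVP moves the barrier, counted from the separated molecules, by no more than 0.1 kcal/mol, in electronic energy in the gas phase: the two values count as about the same.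

With both shifts stated, the barriers come in the same order. The optimised saddle point itself carries a barrier that comes to 2.9 kcal/mol above the separated molecules, in electronic energy at B3LYP-D3(BJ)/def2-SVP in the gas phase. From the first single point the calculation obtains a barrier that comes to 6.0 kcal/mol above the separated molecules, in electronic energy at M06-2X/6-311+G(d,p)//B3LYP-D3(BJ)/def2-SVP in the gas phase. The second single point returns a barrier that comes to 3.0 kcal/mol above the separated molecules, in electronic energy at PBE0-D3(BJ)/def2-TZVP//B3LYP-D3(BJ)/def2-SVP in the gas phase.

The ends of the step remain: what energy separates the molecules on the left of the arrow from those on the right? The optimised minima yield a reaction energy of -17.2 kcal/mol between the separate, relaxed molecules of the two sides, in electronic energy at B3LYP-D3(BJ)/def2-SVP in the gas phase. The first single point on these minima gives a reaction energy of -21.6 kcal/mol between the separate, relaxed molecules of the two sides, in electronic energy at M06-2X/6-311+G(d,p)//B3LYP-D3(BJ)/def2-SVP in the gas phase. The second comes out with a reaction energy of -17.6 kcal/mol between the separate, relaxed molecules of the two sides, in electronic energy at PBE0-D3(BJ)/def2-TZVP//B3LYP-D3(BJ)/def2-SVP in the gas phase.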